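Start with what you can read off the drawing, the groups on and next to the reacting atoms: `CC[N+:3](=[CH2:5])[O-:2].N#CC[CH:9]=[CH2:7]>>CC[N:3]1[CH2:5][CH2:7][C@@H:9](CC#N)[O:2]1`. As drawn, from left to right, this step is a 1,3-dipolar cycloaddition of a nitrone to an alkene. What does the nitrone, `[CH2:5]=[N+:3]([O-:2])CC`, carry? Its nitrogen, N3, bears an ethyl group and a formal positive charge; N3 is double-bonded to C5, a methylene end, and single-bonded to O2, which bears the formal negative charge. And the alkene, `[CH2:7]=[CH:9]CC#N`? It has a methylene end at C7, while C9 bears one hydrogen and a cyanomethyl group, so the cyano group is joined to C9 through one methylene carbon. Now, which bonds change between these atoms? C5-C7 forms, between the two methylene ends. O2-C9 forms, between the oxygen and the alkene carbon that bears the cyanomethyl group. C5-N3 drops to a single bond, and C7-C9 drops to a single bond. What is new in the product, `CC[N:3]1[CH2:5][CH2:7][C@@H:9](CC#N)[O:2]1`? It has a ring of five atoms, closed by the two new bonds, with no formal charge on N3 or O2, and C9 is now a stereocentre that bears O2 and the cyanomethyl group. In this class two molecules meet at the saddle point; its barriers here are measured from the separated molecules, at B3LYP-D3(BJ)/def2-SVP, on that level's own geometries and harmonic frequencies, each gas ideal at 1 atm, 298.15 K. The transition state computed for this step is the endo one; the exo one lies lower in energy. To the electronic barrier are added the changes in zero-point energy and thermal enthalpy and the entropy term, which is minus the temperature times the change in entropy. This step's barrier: 5.7 kcal/mol in electronic energy, 19.9 kcal/mol in free energy; the correction is +14.2 kcal/mol. Taken alone the entropy term amounts to +13.3 kcal/mol; joining two freely moving molecules into one unit at the saddle point trades translation and rotation for vibration. Among 318 steps of this class the correction runs from +13.6 kcal/mol to +15.5 kcal/mol in four cases of five, with +14.6 kcal/mol as its median; the step told here lies inside that range. With 14.6 kcal/mol added, the electronic barrier met the barrier in free energy within 1.0 kcal/mol in at least four of five counted steps; the same serves for a further step of the class. Tried on this step: 5.7 kcal/mol and 14.6 kcal/mol add up to 20.3 kcal/mol; the calculation gives 19.9 kcal/mol: 0.4 kcal/mol off, inside the margin.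

How often such an estimate holds was counted on some computed cases of the class; for further cases it may hold less often.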